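I start from the drawing: `[CH:2]#[N+:8][CH2-:7].FC(F)[C:6]#[CH:9]>>FC(F)[C:6]1=[CH:9][CH:2]=[N:8][CH2:7]1`. The forecaster thought of one thing on seeing these structures: the two ends of a dipole closing across a triple bond.

The step drawn here, read from left to right, is a 1,3-dipolar cycloaddition of a nitrile ylide to an alkyne.

Partner A is `[CH:2]#[N+:8][CH2-:7]`, which bears C2, C7 and N8, and partner B is `[CH:9]#[C:6]C(F)F`, which bears C6 and C9.

I read the atoms before anything else. In partner A, C2 carries one hydrogen and is triple-bonded to N8. N8 carries the formal positive charge. C7 is a methylene end with the formal negative charge. In partner B, C9 is the terminal alkyne carbon with its hydrogen, and C6 carries the difluoromethyl group. Two bonds form: C2-C9 and C7-C6. The product ring has five atoms. In that ring C2 is double-bonded to N8, C6 is double-bonded to C9, and C7 is a ring methylene. That much is fixed by the drawing, and I commit to it.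

Now I follow the forecast, one step at a time. The forecaster reasoned that partner A should be among the most reactive dipoles. It expected high frontier orbitals and a strong nucleophile. The forecaster argued that the difluoromethyl group should lower the empty orbital of partner B. The main interaction should then run from the filled orbital of partner A to the empty orbital of partner B. The forecaster reasoned that this should make the barrier low. It also judged that the linear triple bond would have to bend. Even so, a low barrier was what it expected from so reactive a dipole.

Next come the two distances. The forecaster reasoned that the largest coefficient of the filled orbital should sit on C7, probably mistakenly, since in this nitrile ylide the largest coefficient is usually placed on C2. It expected C7-C6 to be the more advanced bond. The empty orbital of partner B should concentrate on C9, and that should partly offset the effect. So the forecaster expected C7-C6 to be somewhat shorter than C2-C9 at the saddle point. The forecaster concluded that a low barrier and long forming bonds would mean an early transition state.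

That is the whole forecast. Now I turn to the calculation.

I take the frontier orbitals of the separate partners. The gap from the HOMO of partner B to the LUMO of partner A at B3LYP-D3(BJ)/def2-SVP, 8.0 eV, is larger than the gap from the HOMO of partner A to the LUMO of partner B at B3LYP-D3(BJ)/def2-SVP, 5.7 eV.

Next I need energies. For these, the level is ωB97M-V/def2-TZVP//B3LYP-D3(BJ)/def2-SVP in the gas phase and the energies are given in electronic energy, unless something else is named; a barrier is counted from the separated molecules. I ask how high the climb is. In the calculation, on the geometries optimised at B3LYP-D3(BJ)/def2-SVP, the saddle point's and those of the minima on both sides, the barrier in electronic energy above the separated molecules in the gas phase comes to 3.6 kcal/mol at B3LYP-D3(BJ)/def2-TZVP, 3.9 kcal/mol at ωB97X-D/def2-SVP and 4.4 kcal/mol at ωB97M-V/def2-TZVP. The blind forecast of 6.0 kcal/mol for the barrier in electronic energy above the separated molecules at ωB97M-V/def2-TZVP//B3LYP-D3(BJ)/def2-SVP in the gas phase lies 1.6 kcal/mol over the calculated value and counts as a hit.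

For the whole step, the calculation has a reaction energy of -100.4 kcal/mol in electronic energy between the separate, relaxed molecules of the two sides at ωB97M-V/def2-TZVP//B3LYP-D3(BJ)/def2-SVP in the gas phase. The path has a single stage. The saddle point on that path carries a single imaginary frequency of 347i cm-1.

Now I go to its geometry, one forming bond at a time. The optimised structure has a C2-C9 distance of 2.44 Å at the transition state. The forecast of 2.40 Å for C2-C9 is 0.04 Å shorter than the calculated value and counts as a hit.

At the methylene end I find a C7-C6 distance of 2.53 Å. The forecast of 2.30 Å for C7-C6 is 0.23 Å shorter than the calculated value. The guess that C7-C6 would be shorter than C2-C9 does not hold.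

I want a scale for those distances. The product end supplies it, with a C2-C9 distance of 1.47 Å at the product end of the path and a C7-C6 distance of 1.50 Å.

Distances alone leave one question open: how far have the bonds come? I need bond orders for that. Charges are IAO charges and bond orders are Wiberg bond orders in the IAO basis, at B3LYP-D3(BJ)/def2-SVP. The saddle point has a bond order of 0.22 for C2-C9 at the transition state and a bond order of 0.17 for C7-C6. The alkyne bond and the bond from N8 to the methylene carbon show a bond order of 2.64 for C9-C6 and a bond order of 1.51 for N8-C7. I check the flow of charge between the partners as well. Partner A has given up 0.13 e of charge at the transition state, and partner B has taken up 0.13 e of charge at the transition state. C2-C9 and C7-C6 are about equally far along at the transition state. On average the two forming bonds stand at 18% of their change in bond order at the transition state. The blind forecast that the transition state would be early holds: the saddle point is early.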